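A forecaster looking at this case had the drawing, the bonds that change, the level and the medium; every number of the calculation lay outside its view. The drawing is `Fc1ccc[c:4]([B:5]2OCCO2)c1.C[C:8](=[O:2])[OH:9]>>Fc1ccc[cH:4]c1.C[C:8]([O:2][B:5]1OCCO1)=[O:9]`. The step drawn here, read from left to right, is a protonolysis of a carbon-boron bond by a carboxylic acid through a six-membered ring. Partner A is `Fc1ccc[c:4]([B:5]2OCCO2)c1`, which bears C4 and B5, and partner B is `C[C:8](=[O:2])[OH:9]`, which bears O2, H9, C8 and O9. In partner A the ring carbon C4 bears B5, which belongs to a five-membered ring with two oxygens, and the fluorine stands meta to C4. In partner B, H9 is bonded to O9, and O2 is the carbonyl oxygen on C8. Two bonds form, B5-O2 and C4-H9, and two break, B5-C4 and H9-O9.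

The forecaster reasoned that protonating the ring carbon C4 would demand a genuinely electrophilic proton. It thought that the acid would be a weak proton source and that the meta fluorine would draw density away from the ring. The forecaster expected the boron side to be easier, since the empty boron orbital should accept O2. It argued that the new boron-oxygen bond would be strong. The forecaster also thought that the ring oxygens on boron would temper its Lewis acidity, and that coordination by O2 would carry a cost of its own. The forecaster judged that these demands would fix the height of the barrier. For the geometry, B5-C4 should stretch, because C4 would need enough negative character to accept the proton. The forecaster pictured H9 shared between O9 and C4, with H9-O9 lengthened. The forecaster concluded that the transition state would be central, between reactant and product and near neither end.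

The energetic question comes next. Barriers are counted from the separated molecules; unless something else is named they are given in electronic energy, in the gas phase, at ωB97M-V/def2-TZVP//B3LYP-D3(BJ)/def2-SVP. A partition of the climb into distortion and interaction opens the account: the 50.1 kcal/mol of electronic energy to distort partner A, the 38.0 kcal/mol of electronic energy to distort partner B and the electronic interaction energy of -72.3 kcal/mol between them add up to the barrier of 15.8 kcal/mol in electronic energy above the separated molecules at B3LYP-D3(BJ)/def2-SVP in the gas phase. Between the two partners, the electronic distortion energy of partner B at B3LYP-D3(BJ)/def2-SVP in the gas phase, 38.0 kcal/mol, is smaller than that of partner A, 50.1 kcal/mol. The figure for the comparison is a barrier of 21.6 kcal/mol in electronic energy above the separated molecules at ωB97M-V/def2-TZVP//B3LYP-D3(BJ)/def2-SVP in the gas phase. The blind forecast of 31.0 kcal/mol for the barrier in electronic energy above the separated molecules at ωB97M-V/def2-TZVP//B3LYP-D3(BJ)/def2-SVP in the gas phase came out 9.4 kcal/mol too high. The step as a whole carries a reaction energy of -14.7 kcal/mol in electronic energy between the separate, relaxed molecules of the two sides at ωB97M-V/def2-TZVP//B3LYP-D3(BJ)/def2-SVP in the gas phase.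

The geometry can now be taken bond by bond. For the bond between boron and the ring, the optimised structures have B5-C4 measuring 1.56 Å at the reactant end of the path and B5-C4 measuring 1.78 Å at the transition state. The forecast of 2.05 Å for B5-C4 came out 0.27 Å too long. The proton's bond to oxygen appears in the calculation as H9-O9 measuring 0.98 Å at the reactant end of the path and H9-O9 measuring 1.29 Å at the transition state. The forecast of 1.30 Å for H9-O9 came out 0.01 Å too long, which counts as a hit. On the forming side, the saddle point has B5-O2 measuring 1.53 Å and C4-H9 measuring 1.34 Å. The end of the path gives B5-O2 measuring 1.38 Å at the product end of the path and C4-H9 measuring 1.09 Å.

What remains is how far each bond has come. For this, the charges are IAO charges and the bond orders are of Wiberg's kind, in the IAO basis, at B3LYP-D3(BJ)/def2-SVP. Inside the carboxyl unit, the saddle point has O9-C8 with a bond order of 1.50 at the transition state and C8-O2 with a bond order of 1.32. Among the forming bonds, B5-O2 has made 71% of its change in bond order, and C4-H9 has made 42% of its change in bond order. Among the breaking bonds, B5-C4 has made 38% of its change in bond order, and H9-O9 has made 54% of its change in bond order. Along the path H9-O9 and C4-H9 change together. The path has a single stage. Across the whole set, the four forming and breaking bonds have made 51% of their change in bond order on average at the transition state, with a synchronicity of 0.85 at the transition state. The blind forecast that the transition state would be central holds: this is a central transition state.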